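Here is the reaction, and you begin with the groups that sit at its reacting atoms: `CC(C)C[C:8](=[C:5](C)[CH3:1])[CH:3]=[O:2]>>CC(C)C/[C:8]([C:5](C)=[CH2:1])=[CH:3]/[OH:2]`. What stands next to O2? O2 is the oxygen of an aldehyde group, and its carbon C3 carries one hydrogen and a bond to C8. What does C8 carry? It bears an isobutyl chain, and a double bond joins it to C5. And C5? It carries two methyl groups, and C1 is the carbon of one of them, with H1 among its three hydrogens.

As drawn, from left to right, this step is a [1,5] sigmatropic shift of hydrogen from a methyl group, cis to the carbonyl group, to the oxygen of an enone or enal, giving a dienol.

Which bonds change, then? The H1-C1 bond breaks and the H1-O2 bond forms. C1-C5 rises to a double bond and C5-C8 drops to a single bond. C8-C3 rises to a double bond and C3-O2 drops to a single bond. What do the reacting atoms bear in the product? You now have a methylene end at C1, carrying two hydrogens, and a hydroxyl group on C3, with O2 holding the former H1.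

Both barriers start from the reactant at its lowest located minimum; B3LYP-D3(BJ)/def2-SVP, gas phase, is the level of geometries, harmonic frequencies and energies alike; in this class one molecule passes through the saddle point. Zero-point energy is what a molecule's vibrations keep at absolute zero; a barrier takes in its change from starting point to saddle point. This step shows 26.7 kcal/mol as electronic barrier and 24.0 kcal/mol with zero-point energy, hence a correction of -2.7 kcal/mol. The median of the corrections over 225 counted steps of this class is -2.6 kcal/mol; between -2.8 kcal/mol and -2.5 kcal/mol lie four of five; the step told here lies inside that range. The class's lesson for a further step: electronic barrier less 2.6 kcal/mol for the barrier with zero-point energy; a margin of 0.2 kcal/mol covered at least four in five counted steps. For this step the median correction gives 24.1 kcal/mol, the computed barrier 24.0 kcal/mol: a gap of 0.1 kcal/mol, inside the margin.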